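Which bonds have to be made and broken in `C[C:6]#[N+:2][N-:8]/[C:5](C)=[N:4]/c1ccc(C(F)(F)F)cc1>>C[c:6]1[n:2][n:8][c:5](C)[n:4]1-c1ccc(C(F)(F)F)cc1`? C6-N4 is the one bond that forms, and none breaks as drawn. The chain of the reactant runs C6, N2, N8, C5, N4, so the new bond closes a five-membered ring.

What else changes in the drawing? C6-N2 is triple on the left and a ring bond on the right. N8-C5 gains double-bond character, and C5-N4 drops to a single bond. The reactant carries a formal plus on N2 and a formal minus on N8; the product as drawn carries no formal charge. C6 and C5 each keep their methyl group, and N4 keeps its aryl ring with the trifluoromethyl group. As drawn, from left to right, this step is a ring closure of an N-imidoyl nitrile imine to a 4H-1,2,4-triazole.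

How high is the saddle point on the way to that ring? The level is B3LYP-D3(BJ)/def2-SVP in the gas phase and the energies are given in electronic energy, unless something else is named; a barrier is counted from the reactant at its lowest located minimum. The saddle point and the minima on both sides were optimised at B3LYP-D3(BJ)/def2-SVP, and every other level named from here on is a single point on those geometries. Here the calculation finds a 5.5 kcal/mol barrier in electronic energy above the reactant at its lowest located minimum at B3LYP-D3(BJ)/def2-SVP in the gas phase.

What is the energy of the whole step at the level of the geometries? The step comes with a reaction energy of -49.0 kcal/mol in electronic energy between the separate, relaxed molecules of the two sides at B3LYP-D3(BJ)/def2-SVP in the gas phase.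

What becomes of these two numbers when the basis set is changed and the geometries stay as they are? On those geometries, the step has a 5.3 kcal/mol barrier in electronic energy above the reactant at its lowest located minimum at B3LYP-D3(BJ)/def2-TZVP//B3LYP-D3(BJ)/def2-SVP in the gas phase. The whole step comes out with a reaction energy of -47.8 kcal/mol in electronic energy between the separate, relaxed molecules of the two sides at B3LYP-D3(BJ)/def2-TZVP//B3LYP-D3(BJ)/def2-SVP in the gas phase. Going from B3LYP-D3(BJ)/def2-SVP to B3LYP-D3(BJ)/def2-TZVP//B3LYP-D3(BJ)/def2-SVP, in electronic energy in the gas phase, moves the barrier, counted from the reactant at its lowest located minimum, by 0.2 kcal/mol, which counts as about the same.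

And what do they become with another functional, in the basis set of the geometries? On the same geometries, the step has a 5.6 kcal/mol barrier in electronic energy above the reactant at its lowest located minimum at ωB97X-D/def2-SVP//B3LYP-D3(BJ)/def2-SVP in the gas phase. The whole step comes out with a reaction energy of -55.9 kcal/mol in electronic energy between the separate, relaxed molecules of the two sides at ωB97X-D/def2-SVP//B3LYP-D3(BJ)/def2-SVP in the gas phase. Going from B3LYP-D3(BJ)/def2-SVP to ωB97X-D/def2-SVP//B3LYP-D3(BJ)/def2-SVP, in electronic energy in the gas phase, moves the barrier, counted from the reactant at its lowest located minimum, by 0.1 kcal/mol, which counts as about the same. Outside that comparison, ωB97M-V/def2-TZVP, which benchmarks usually find more accurate, gives this step a reaction energy of -56.2 kcal/mol on the same geometries.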